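`C=[CH:5]CC(N)[C:6](N)=[O:4]`

Look at the ring of four atoms in which everything happens at the saddle point: C5, C6, O4 and H5. You start from the open chain `C=[CH:5]CC(N)[C:6](N)=[O:4]`. C5 is the inner carbon of the vinyl group and it carries H5. C6 is the carbon of the amide group, joined by a double bond to O4. Two carbons of the chain lie between C5 and C6.

What has to change to reach `C=[C:5]1CC(N)[C:6]1(N)[OH:4]`? C6-C5 forms, and with the two chain carbons in between it gives the product a carbocycle of four members. C5-H5 breaks. O4-H5 forms, so the hydrogen ends up in a hydroxyl group. C6-O4 drops to a single bond. The methylene end of the vinyl group keeps its double bond to C5 and stands outside the new carbocycle. Both amino groups stay where they were.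

Now for the energies, and you need the convention before any number: the level is B3LYP-D3(BJ)/def2-SVP in the gas phase and the energies are given in electronic energy, unless something else is named; a barrier is counted from the minimum at the reactant end of the path. The saddle point and the minima on both sides were optimised at that level alone. Every other level named below is a single point on those same structures.

Here are the questions to keep open. How high is the barrier at the geometry's own level? What comes out when the dispersion term is left off? What comes out at the third level, which differs in both respects? And how does the product end of the path lie against the reactant end?

Now the barriers. In the calculation, on the geometries optimised at B3LYP-D3(BJ)/def2-SVP, the saddle point's and those of the minima on both sides, the barrier in electronic energy above the minimum at the reactant end of the path in the gas phase comes to 81.2 kcal/mol at B3LYP-D3(BJ)/def2-SVP, 81.6 kcal/mol at B3LYP/def2-SVP and 83.8 kcal/mol at M06-2X/def2-TZVP.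

What about the reaction energy? At the geometry's own level the calculation finds a 36.0 kcal/mol reaction energy in electronic energy between the minima at the two ends of the path at B3LYP-D3(BJ)/def2-SVP in the gas phase. With the dispersion term left off you get a 36.3 kcal/mol reaction energy in electronic energy between the minima at the two ends of the path at B3LYP/def2-SVP//B3LYP-D3(BJ)/def2-SVP in the gas phase. The third level yields a 32.2 kcal/mol reaction energy in electronic energy between the minima at the two ends of the path at M06-2X/def2-TZVP//B3LYP-D3(BJ)/def2-SVP in the gas phase.

Now the shifts of the barrier, in the same order of levels. What does the dispersion term do? Here, at B3LYP-D3(BJ)/def2-SVP, in electronic energy, the D3(BJ) dispersion term moves the barrier, counted from the minimum at the reactant end of the path, by 0.4 kcal/mol, which counts as about the same. And the third level? Here, in electronic energy in the gas phase, the change from B3LYP-D3(BJ)/def2-SVP to M06-2X/def2-TZVP//B3LYP-D3(BJ)/def2-SVP raises the barrier, counted from the minimum at the reactant end of the path, by 2.6 kcal/mol.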